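`CCOC(=O)C[S:7]C.C=C[CH2:2][Cl:9]`

The sulfur S7 of `CCOC(=O)C[S:7]C` carries a methyl group on one side and, on the other, a methylene group that leads on to an ester group. The carbon C2 of `C=C[CH2:2][Cl:9]` is a methylene carbon: it carries the chlorine Cl9 and stands next to a carbon-carbon double bond. The reaction as drawn is `CCOC(=O)C[S:7]C.C=C[CH2:2][Cl:9]>>C=C[CH2:2][S@@+:7](C)CC(=O)OCC.[Cl-:9]`.

Which bonds change? S7-C2 forms and C2-Cl9 breaks in the same step. On the product side S7 holds three carbon groups and a formal positive charge, and Cl9 is a chloride ion.

As drawn, from left to right, this step is a bimolecular alkylation of a sulfide by an alkyl halide to a sulfonium salt.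

How high is the barrier of this step, and what becomes of that height when the kind of energy is changed? The saddle point stays the same throughout; only the way of counting its height varies.

Energies are given in electronic energy at ωB97M-V/def2-TZVP//B3LYP-D3(BJ)/ma-def2-SVP (with p functions on hydrogen) in a conductor-like polarizable continuum model of acetonitrile, unless something else is named, and a barrier is counted from the separated molecules; the geometries were optimised in that medium too.

Start with the electronic energy alone. The step faces a 20.5 kcal/mol barrier in electronic energy above the separated molecules at ωB97M-V/def2-TZVP//B3LYP-D3(BJ)/ma-def2-SVP (with p functions on hydrogen) in a conductor-like polarizable continuum model of acetonitrile.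

What does zero-point energy do to this height? The step then has a 20.7 kcal/mol barrier in electronic energy with zero-point energy above the separated molecules at ωB97M-V/def2-TZVP//B3LYP-D3(BJ)/ma-def2-SVP (with p functions on hydrogen) in a conductor-like polarizable continuum model of acetonitrile.

The enthalpy of activation is the heat taken up at constant pressure in passing from the separated molecules to the saddle point. Where does that kind of energy place the step? The answer is a 20.9 kcal/mol barrier in enthalpy above the separated molecules at ωB97M-V/def2-TZVP//B3LYP-D3(BJ)/ma-def2-SVP (with p functions on hydrogen) in a conductor-like polarizable continuum model of acetonitrile.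

And free energy, in its harmonic form? Going from electronic energy to free energy (harmonic, 1 atm) at B3LYP-D3(BJ)/ma-def2-SVP (with p functions on hydrogen) in a conductor-like polarizable continuum model of acetonitrile raises the barrier, counted from the separated molecules, by 10.6 kcal/mol. For the step itself, the calculation arrives at a 31.1 kcal/mol barrier in free energy (harmonic, 1 atm) above the separated molecules at ωB97M-V/def2-TZVP//B3LYP-D3(BJ)/ma-def2-SVP (with p functions on hydrogen) in a conductor-like polarizable continuum model of acetonitrile.

How do the low modes enter? Treated after Grimme, they give the step a 32.9 kcal/mol barrier in free energy (low modes after Grimme, 1 atm) above the separated molecules at ωB97M-V/def2-TZVP//B3LYP-D3(BJ)/ma-def2-SVP (with p functions on hydrogen) in a conductor-like polarizable continuum model of acetonitrile.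

One choice remains open: the standard state. With the harmonic modes, the step has a 29.3 kcal/mol barrier in free energy (harmonic, 1 M) above the separated molecules at ωB97M-V/def2-TZVP//B3LYP-D3(BJ)/ma-def2-SVP (with p functions on hydrogen) in a conductor-like polarizable continuum model of acetonitrile. With the low modes after Grimme, it has a 31.0 kcal/mol barrier in free energy (low modes after Grimme, 1 M) above the separated molecules at ωB97M-V/def2-TZVP//B3LYP-D3(BJ)/ma-def2-SVP (with p functions on hydrogen) in a conductor-like polarizable continuum model of acetonitrile.

Where does the step lead?

The path closes with a reaction energy in electronic energy between the minima at the two ends of the path at ωB97M-V/def2-TZVP//B3LYP-D3(BJ)/ma-def2-SVP (with p functions on hydrogen) in a conductor-like polarizable continuum model of acetonitrile that comes to -2.2 kcal/mol.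

The path also shows a reaction energy in electronic energy between the minima at the two ends of the path at B3LYP-D3(BJ)/ma-def2-SVP (with p functions on hydrogen) in a conductor-like polarizable continuum model of acetonitrile that comes to -6.7 kcal/mol.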